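The bonds to be made and broken are named by the atom labels of the reaction as drawn: `[CH:8]#[N+:7][NH-:2].C[C:4](CO)=[CH2:1]>>C[C@@:4]1(CO)[NH:2][N:7]=[CH:8][CH2:1]1`. The step drawn here, read from left to right, is a 1,3-dipolar cycloaddition of a nitrile imine to an alkene. Two bonds form, C8-C1 and N2-C4. The other bonds that change keep a link between their atoms: C8-N7 drops to a double bond, C1-C4 drops to a single bond, and N7-N2 is drawn as a single bond on both sides of the arrow. One partner, `[CH:8]#[N+:7][NH-:2]`, is an open chain of three heavy atoms. C8 is its carbon end, bearing one hydrogen and triply bonded to N7. N7 is the central nitrogen, with the formal positive charge and with no hydrogen. N2 is the nitrogen end, with the formal negative charge and one hydrogen. The other partner, the alkene `[CH2:1]=[C:4](C)CO`, has two unlike ends. C1 is a methylene end, bearing two hydrogens. C4 is the substituted end, bearing a methyl group and a hydroxymethyl group. The hydroxyl group lies outside the set of labelled atoms. The carbon end of the chain, C8, is joined to the methylene end, C1, and the nitrogen end, N2, is joined to the substituted carbon, C4. At the saddle point the reacting atoms C8, N7, N2, C4 and C1 form a ring of five atoms. The product, `C[C@:4]1(CO)[CH2:1][CH:8]=[N:7][NH:2]1`, holds a new five-membered ring. In that ring C1 is a methylene group between C4 and C8, C8 bears its hydrogen and a double bond to N7, N2 bears its hydrogen, and C4 is a stereocentre bearing the methyl and hydroxymethyl groups. On geometries from B3LYP-D3(BJ)/def2-SVP throughout: electronic energies in the gas phase, with barriers from the complex of the two partners. Counted from the separated molecules this step's barrier at B3LYP/def2-SVP is 5.2 kcal/mol: the two first bind to a complex 6.1 kcal/mol below them, and it is from that complex that the climb to the saddle point starts; so the barriers here count from it. One caution: in a basis of this size each partner borrows the other's basis functions once the two are close, which lowers the complex and the transition state by a few kcal/mol against the separated molecules (basis-set superposition). -2.0 kcal/mol: by so much this step's barrier moves from B3LYP/def2-SVP, 11.3 kcal/mol, to B3LYP-D3(BJ)/def2-SVP, 9.3 kcal/mol. That move has a median of -2.2 kcal/mol in its class (285 steps computed alike) and runs from -3.2 kcal/mol to -1.2 kcal/mol in eight of ten: this step lies inside that span. Add the class's median to a barrier at B3LYP/def2-SVP: in eight of ten or more of these steps the sum lay within 1.0 kcal/mol of the barrier at B3LYP-D3(BJ)/def2-SVP; on a next step of the class allow for as much. For this step the sum is 9.1 kcal/mol and the barrier at B3LYP-D3(BJ)/def2-SVP 9.3 kcal/mol: 0.2 kcal/mol apart, within the allowance; without the median added the miss is 2.0 kcal/mol; this step is itself among the 285 steps counted.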